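`C[C:6](C)=[S+:7][O-:2].CN(C)C(=O)C[C:3]#[CH:5]>>CN(C)C(=O)C[C:3]1=[CH:5][O:2][S:7][C:6]1(C)C`

`C[C:6](C)=[S+:7][O-:2].CC(C)(C)C[C:3]#[CH:5]>>CC(C)(C)C[C:3]1=[CH:5][O:2][S:7][C:6]1(C)C`

Each of the two reactions drawn here, read from left to right, is a 1,3-dipolar cycloaddition of a sulfine (a thiocarbonyl oxide) to an alkyne.

Single change between the two: the group on the methylene carbon of the alkyne, a dimethylcarbamoyl group in the dimethylcarbamoyl member, a tert-butyl group in the tert-butyl member. That methylene carbon is bonded to C3, an alkyne carbon, and none of its own bonds form or break. The changed group therefore sits on the neighbour of a reacting atom, two bonds away from C3, and on neither reacting alkyne carbon itself. Everything else is common to both members. The sulfine is the same one: C6 carries two methyl groups and is double-bonded to S7, and S7 carries O2, drawn with a positive charge on S7 and a negative one on O2. Each alkyne is terminal, with the hydrogen on C5. Two bonds form, C6-C3 and O2-C5. C6-S7 drops to a single bond, and C3-C5 goes from triple to double. No bond breaks as drawn. Each product is a neutral five-membered ring of C3, C5, O2, S7 and C6, with both methyl groups still on C6, the hydrogen still on C5, and the methylene carbon with its group still on C3.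

Either member's barrier starts from the separated molecules; the kind of energy and the medium stay the same throughout: electronic energy, in the gas phase; no structure is optimised anew for either level: the geometries are those of B3LYP-D3(BJ)/def2-SVP; no lower barrier is named where the two lie within 1.0 kcal/mol. At M06-2X/def2-TZVP one finds a barrier of 25.1 kcal/mol for the dimethylcarbamoyl member and of 26.7 kcal/mol for the tert-butyl member: the two lie 1.6 kcal/mol apart, and the dimethylcarbamoyl member has the lower barrier. The dimethylcarbamoyl member comes to a barrier of 24.2 kcal/mol at ωB97M-V/def2-TZVP, the tert-butyl member to one of 25.8 kcal/mol; the gap is 1.6 kcal/mol, and the lower barrier is the dimethylcarbamoyl member's. From M06-2X/def2-TZVP to ωB97M-V/def2-TZVP the dimethylcarbamoyl member's barrier moves by -0.9 kcal/mol and the tert-butyl member's by -0.9 kcal/mol: taken as the tert-butyl member's barrier less the dimethylcarbamoyl member's, the gap is +1.6 kcal/mol before the change and after, the same to the tenth. Over 566 counted pairs, made of 461 reactions of this class, a barrier's move has a median size of 0.6 kcal/mol, a gap's move one of 0.2 kcal/mol, and eight of ten gaps move by no more than 0.5 kcal/mol; 259 of the pairs have a gap that is called at M06-2X/def2-TZVP: at ωB97M-V/def2-TZVP the order is kept in 251 of these, turned round in none and too close to call in 8; this pair is one of those counted. If a further pair of this class is in question, the gap at M06-2X/def2-TZVP carries over to ωB97M-V/def2-TZVP as it is, within 0.5 kcal/mol in eight cases of ten; a barrier by itself moves by 0.6 kcal/mol in the median, at least twice as far as a gap (0.2 kcal/mol); these numbers are on the change of level alone, not on how true either level is. This pair's own move of the gap, 0.0 kcal/mol, lies within the 0.5 kcal/mol that covers eight cases of ten; and the order stands: the lower barrier is the dimethylcarbamoyl member's at M06-2X/def2-TZVP and at ωB97M-V/def2-TZVP.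

How often such an estimate holds was counted on some computed cases of the class; for further cases it may hold less often.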